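A student asks: if I take the step `N/[CH:1]=[CH:7]/[N:6](O)[CH:4]=O>>N[CH:1]([CH:4]=O)/[CH:7]=[N:6]/O` and change the level of theory, how much does the barrier change?

Let us take it slowly and begin with the bonds. C4-C1 forms and N6-C4 breaks, while N6-C7 rises to a double bond and C7-C1 drops to a single bond. Read the two sides of the arrow. On the left, C4 belongs to a formyl group bonded to N6, which also holds a hydroxy group. On the right, C4 is bonded to C1, which also bears the amino group, and N6 keeps its hydroxy group. So the formyl group passes from N6 to C1. At the saddle point, the reacting atoms C1, C7, N6 and C4 form a ring of four atoms.

Now for the geometries. The saddle point and the minima on both sides were optimised at B3LYP-D3(BJ)/def2-SVP in gas phase. Every other level here is a single point on those geometries: the atoms stay where they are, and only the energy is worked out anew. Two questions are open. How high is the barrier at the geometry's own level? And how far does the number differ at each of the others?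

We need a convention before any number, and it is this: barriers are counted from the minimum at the reactant end of the path; unless something else is named they are given in electronic energy, in the gas phase, at B3LYP-D3(BJ)/def2-SVP. For your step, the calculation finds a barrier in electronic energy above the minimum at the reactant end of the path at B3LYP-D3(BJ)/def2-SVP in the gas phase that comes to 53.5 kcal/mol. Beside it stands a reaction energy in electronic energy between the minima at the two ends of the path at B3LYP-D3(BJ)/def2-SVP in the gas phase that comes to 10.8 kcal/mol.

Now the other levels, one name at a time. The first single points give a barrier in electronic energy above the minimum at the reactant end of the path at B3LYP/def2-SVP//B3LYP-D3(BJ)/def2-SVP in the gas phase that comes to 53.8 kcal/mol. Next to that stands a reaction energy in electronic energy between the minima at the two ends of the path at B3LYP/def2-SVP//B3LYP-D3(BJ)/def2-SVP in the gas phase that comes to 11.1 kcal/mol. How far is this barrier from our starting number? Going from B3LYP-D3(BJ)/def2-SVP to B3LYP/def2-SVP//B3LYP-D3(BJ)/def2-SVP, in electronic energy in the gas phase, moves the barrier, counted from the minimum at the reactant end of the path, by 0.3 kcal/mol, which counts as about the same.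

The next single points give a barrier in electronic energy above the minimum at the reactant end of the path at M06-2X/def2-TZVP//B3LYP-D3(BJ)/def2-SVP in the gas phase that comes to 52.9 kcal/mol. Its companion is a reaction energy in electronic energy between the minima at the two ends of the path at M06-2X/def2-TZVP//B3LYP-D3(BJ)/def2-SVP in the gas phase that comes to 8.0 kcal/mol. And the distance from our starting number? Going from B3LYP-D3(BJ)/def2-SVP to M06-2X/def2-TZVP//B3LYP-D3(BJ)/def2-SVP, in electronic energy in the gas phase, moves the barrier, counted from the minimum at the reactant end of the path, by 0.6 kcal/mol, which counts as about the same.

For the final name, the calculation has a barrier in electronic energy above the minimum at the reactant end of the path at ωB97M-V/def2-TZVP//B3LYP-D3(BJ)/def2-SVP in the gas phase that comes to 51.8 kcal/mol. Its companion is a reaction energy in electronic energy between the minima at the two ends of the path at ωB97M-V/def2-TZVP//B3LYP-D3(BJ)/def2-SVP in the gas phase that comes to 5.9 kcal/mol. One question remains: how far is this barrier from the number we began with? Going from B3LYP-D3(BJ)/def2-SVP to ωB97M-V/def2-TZVP//B3LYP-D3(BJ)/def2-SVP, in electronic energy in the gas phase, lowers the barrier, counted from the minimum at the reactant end of the path, by 1.6 kcal/mol.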